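Which bonds have to be made, and which given up, in `COC(=O)[N-:8][N+:6](C)=[CH2:4].C[CH:7]=[CH2:1]>>COC(=O)[N:8]1[N:6](C)[CH2:4][C@@H:7](C)[CH2:1]1`? Two bonds form: C4-C7 and N8-C1. Two others change their order: C4-N6 drops to a single bond, and C7-C1 drops to a single bond. Does any bond break outright? None does: each pair of atoms bonded on the left is still bonded on the right.

The step drawn here, read from left to right, is a 1,3-dipolar cycloaddition of an azomethine imine to an alkene.

Now walk through the molecules one at a time. What do you see in the azomethine imine `[CH2:4]=[N+:6](C)[N-:8]C(=O)OC`? It is neutral overall, yet it carries two formal charges, and you can read both straight off the drawing. N8 has the minus charge, N6 has the plus charge, and these two nitrogens are bonded to each other. C4 is a methylene end, double-bonded to N6. Which groups sit on these atoms? N6 bears a methyl group. N8 bears a methoxycarbonyl group, so a carbonyl carbon is the direct neighbour of N8. C4 bears two hydrogens and nothing else.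

And the alkene `[CH2:1]=[CH:7]C`? This is propene, and its two reacting atoms are the double-bonded carbons. C1 is a methylene end with two hydrogens. C7 bears one hydrogen and a methyl group.

Which end meets which? The drawing tells you: C7, the carbon with the methyl group, is joined to C4, and C1, the methylene end, is joined to N8.

What comes out? The product `COC(=O)[N:8]1[CH2:1][C@H:7](C)[CH2:4][N:6]1C` holds a five-membered ring with two neighbouring nitrogens. Go round it and you meet N8, N6, C4, C7, C1 and then N8 again. The formal charges are gone, and both nitrogens are neutral on the right. N6 still bears its methyl group and N8 its methoxycarbonyl group. C4 and C1 are now ring methylene groups, and C7 is a ring carbon with a methyl group and one hydrogen, drawn as a stereocentre. The transition state on this path has the exo shape.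

Energies are electronic, at B3LYP-D3(BJ)/def2-SVP in the gas phase, counted from the complex of the two partners; how far a bond has come means the share made of its change in Wiberg bond order between the path's two ends. 9.5 kcal/mol up to the saddle point, -42.4 kcal/mol from end to end of the path. The saddle point has C4-C7 at 2.28 Å (bond order 0.32) and N8-C1 at 2.26 Å (bond order 0.28). At the saddle point the two forming bonds have come 31% of their way on the mean; its class, 120 steps computed alike, has a median of 31%, with eight of ten from 27% to 34%: this step lies inside that span. Of these steps the half with a reaction energy of -37.5 kcal/mol or under has its saddle points at a median of 31%, the other half at 32%: within a point of each other: in this class the two halves do not part; this step is of the more downhill half. Beside two other classes computed alike, from the most downhill on, each with its median reaction energy and the median of how far the bonds have come at its saddle points: this step's own class, 120 steps: -37.5 kcal/mol, 31%; 251 steps of the kind a [2+2] cycloaddition of two ketenes to a 4-alkylidene beta-lactone (the diketene type): -30.8 kcal/mol, 33%; 73 steps of the kind a 1,5-shift of an acyl group between the two oxygens of an enol ester of a 1,3-dicarbonyl compound: +0.3 kcal/mol, 50%. In this step's class the bonds have come within 4 points of the class's median in eight of ten or more of the steps: so much to allow for on a next step of the class.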